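On both sides of this step the molecule keeps the same atoms and the same bonds: the chloroacetyl group on one piperazine nitrogen, the urea on the other, and the aryl ring on the urea nitrogen. The drawing is this one: `ClCC(=O)N1CCN(C(Nc2cc[c:9]([c:4]([cH:6]2)-[c:2]2[c:3](ccc[cH:10]2)[F:5])[Cl:1])=O)CC1`. The moving part is C4-C2, the single bond between the two benzene rings. The ring holding C4 also carries the urea nitrogen, meta to C4 and para to C9, and the ring holding C2 carries only its fluorine. The step is the passage of two linked aromatic rings through one plane. Around C4-C2, C3 bears a fluorine, C10 bears a hydrogen, C9 bears a chlorine and C6 bears a hydrogen. The origin of the energies and geometries is OrbMol v2 (a neural network potential).

Working blind from the drawing, the forecaster began with the two rings, each carrying one ortho substituent, and set the urea and piperazine chain aside, as it sat meta to the turning bond and seemed able to touch the turn only through small electronic effects. In the crossing asked for, the forecaster saw the two large atoms on opposite sides, chlorine pressing on H10 and fluorine pressing on H6, and took this for the easier of the two flat passages, as chlorine and fluorine never met head-on. The forecaster started from the cost of the flat crossing in unsubstituted biphenyl and added the contacts on top. Chlorine against hydrogen looked like the main penalty, for chlorine was large and the contact tight, while fluorine against hydrogen looked like a minor addition, perhaps softened by a weak attraction. Some relief was allowed for, as the ring bond could stretch and the substituents could bend outward at the top of the climb. For the resting shape, the forecaster reasoned that the rings had to turn well away to clear the chlorine while conjugation held them back, and mixed chloro and fluoro ortho pairs seemed to settle a little short of perpendicular.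

Here is what the calculation gave, energy first and shape after. Counting starts at the first minimum, with gas-phase electronic energy, unless noted. From there the molecule makes a climb of 10.9 kcal/mol in electronic energy to the saddle point. The path was followed from one starting conformer. The guess of 7.0 kcal/mol for the barrier in electronic energy ended up 3.9 kcal/mol too low. Alongside it stands a barrier of 12.1 kcal/mol in free energy at 298 K, low modes treated after Grimme. The end lies at 0.1 kcal/mol in electronic energy against the start, which counts as level. In free energy at 298 K the end lies at 0.4 kcal/mol against the start. The potential stands in for ωB97M-V in def2-TZVPD.

For the shape, follow the atoms around the moving bond. In the first minimum the twist of one ring against the other is about 60°, at the transition state 0°, in the second minimum about 60°. The guess for the twist at the start, 58°, lay about 2° too narrow. At the saddle point C9 faces C10 and C6 faces C3. At the transition state the torsion angle C9-C4-C2-C3 comes to 180°. At the saddle point, where C9 meets C10, Cl1···H10 is down to 2.23 Å. Where C6 passes C3, the nearest approach is H6···F5 at 1.90 Å. The hinge itself comes next. C4-C2 is 1.49 Å in the first minimum, 1.51 Å at the saddle point and 1.49 Å in the second minimum. The angle C4-C2-C10 moves from 122° in the first minimum to 123° in the transition state and to 122° in the second minimum. Last comes the limit of this note. Only this passage was computed, not the one that brings C9 past C3.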